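`CC(C)(C)[N+:3](=[CH2:8])[O-:2].CO[CH:1]=[CH2:4]`

How can one and the same saddle point carry several different barriers?

Let us begin with the ring of five atoms in which the bonds change, O2, N3, C8, C4 and C1, and with the reaction as drawn: `CC(C)(C)[N+:3](=[CH2:8])[O-:2].CO[CH:1]=[CH2:4]>>CO[C@@H:1]1[O:2][N:3](C(C)(C)C)[CH2:8][CH2:4]1`. On the left, N3 bears the tert-butyl group, a double bond to C8 and the oxygen O2, while C1 bears the methoxy group and a double bond to C4. Two new bonds close the ring: C8-C4 and O2-C1. C8-N3 drops to a single bond, and C4-C1 drops to a single bond.

The step drawn here, read from left to right, is a 1,3-dipolar cycloaddition of a nitrone to an alkene.

The transition state of this path is the endo one. There is one saddle point here, and your question splits in two. Which kind of energy do we quote for it? And from which point on the path do we count?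

We need a convention before any number: unless something else is named, an energy here is an electronic energy at ωB97M-V/def2-TZVP on geometries from B3LYP-D3(BJ)/def2-SVP in the gas phase and a barrier is counted from the separated molecules. Under it, the step has a barrier of 13.7 kcal/mol in electronic energy above the separated molecules at ωB97M-V/def2-TZVP//B3LYP-D3(BJ)/def2-SVP in the gas phase. That is our reference, and now we walk through the kinds of energy one at a time.

Zero-point energy comes in next, and we arrive at a barrier of 15.1 kcal/mol in electronic energy with zero-point energy above the separated molecules at ωB97M-V/def2-TZVP//B3LYP-D3(BJ)/def2-SVP in the gas phase. The enthalpy of activation is the difference in enthalpy between the transition state and the starting point, with zero-point energy, thermal energy and the pressure-volume term included. For enthalpy, the step has a barrier of 14.4 kcal/mol in enthalpy above the separated molecules at ωB97M-V/def2-TZVP//B3LYP-D3(BJ)/def2-SVP in the gas phase. Free energy is the next kind, and the harmonic treatment yields a barrier of 28.0 kcal/mol in free energy (harmonic, 1 atm) above the separated molecules at ωB97M-V/def2-TZVP//B3LYP-D3(BJ)/def2-SVP in the gas phase. Treating the low modes in another way leaves us with a barrier of 28.3 kcal/mol in free energy (low modes after Grimme, 1 atm) above the separated molecules at ωB97M-V/def2-TZVP//B3LYP-D3(BJ)/def2-SVP in the gas phase. The standard state can be changed too, and the harmonic value is then a barrier of 26.1 kcal/mol in free energy (harmonic, 1 M) above the separated molecules at ωB97M-V/def2-TZVP//B3LYP-D3(BJ)/def2-SVP in the gas phase. With that standard state and the other treatment of the low modes, the step shows a barrier of 26.4 kcal/mol in free energy (low modes after Grimme, 1 M) above the separated molecules at ωB97M-V/def2-TZVP//B3LYP-D3(BJ)/def2-SVP in the gas phase.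

All of these describe the one saddle point, counted from the separated molecules. Now for your second question. Two partners can also be counted from the complex that they form, the minimum at the reactant end of the path, which is a starting point of its own. From there, the step has a barrier of 18.0 kcal/mol in electronic energy above the complex of the two partners at ωB97M-V/def2-TZVP//B3LYP-D3(BJ)/def2-SVP in the gas phase. The same complex, with the low modes and standard state of our last free energy, gives a barrier of 20.9 kcal/mol in free energy (low modes after Grimme, 1 M) above the complex of the two partners at ωB97M-V/def2-TZVP//B3LYP-D3(BJ)/def2-SVP in the gas phase. Counted from the complex of the two partners the barrier in electronic energy at B3LYP-D3(BJ)/def2-SVP in the gas phase is 6.2 kcal/mol higher than counted from the separated molecules. Keep basis-set superposition in mind: with a double-zeta basis, partners that sit close use each other's basis functions, so the complex and the saddle point both come out a few kcal/mol too low relative to the separated molecules.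

What remains is the other end of the path, the ring product `CO[C@H]1CCN(C(C)(C)C)O1`. The path shows a -26.8 kcal/mol reaction energy in electronic energy between the minima at the two ends of the path at B3LYP-D3(BJ)/def2-SVP in the gas phase. The step has a -31.8 kcal/mol reaction energy in electronic energy between the minima at the two ends of the path at ωB97M-V/def2-TZVP//B3LYP-D3(BJ)/def2-SVP in the gas phase.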